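`O=[C:1]=[CH:6]/[CH:7]=[C:9](/c1ccc(F)cc1)[CH:3]=[CH2:5]`

The ketene carbon C1 carries the oxygen and is double-bonded to C6. C6 is attached to C7, and C7 is double-bonded to C9. C9 bears the fluorophenyl group and also a vinyl group, whose inner carbon is C3 and whose methylene end is C5. The two ends of this chain are therefore C1 and C5, and the fluorophenyl group sits on C9, at the middle of the chain. The reaction as drawn is `O=[C:1]=[CH:6]/[CH:7]=[C:9](/c1ccc(F)cc1)[CH:3]=[CH2:5]>>O=[C:1]1[CH2:5][CH:3]=[C:9](c2ccc(F)cc2)[CH:7]=[CH:6]1`. As drawn, from left to right, this step is a six-electron ring closure of a dienylketene to a cyclohexa-2,4-dienone. C1-C5 forms, and a ring of six carbon atoms closes, with C5 as a methylene group next to the new carbonyl carbon C1. C6-C7 rises to a double bond, and C9-C3 rises to a double bond. C1-C6 drops to a single bond, C7-C9 drops to a single bond, and C3-C5 drops to a single bond.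

The saddle point and the minima on both sides were optimised at B3LYP-D3(BJ)/def2-SVP, and every other level here is a single point on those geometries. How high is the barrier, what is the reaction energy, and by how much do the numbers differ from level to level? What follows is electronic energy at B3LYP-D3(BJ)/def2-SVP in the gas phase wherever nothing else is named, with each barrier counted from the minimum at the reactant end of the path. For this step the calculation gives a 6.8 kcal/mol barrier in electronic energy above the minimum at the reactant end of the path at B3LYP-D3(BJ)/def2-SVP in the gas phase. The two ends of the path are separated by a reaction energy in electronic energy between the minima at the two ends of the path at B3LYP-D3(BJ)/def2-SVP in the gas phase that comes to -28.4 kcal/mol.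

The first single point keeps the basis set of the geometry's own level and carries no dispersion term. It yields a 7.4 kcal/mol barrier in electronic energy above the minimum at the reactant end of the path at B3LYP/def2-SVP//B3LYP-D3(BJ)/def2-SVP in the gas phase. The same single point returns a reaction energy in electronic energy between the minima at the two ends of the path at B3LYP/def2-SVP//B3LYP-D3(BJ)/def2-SVP in the gas phase that comes to -28.4 kcal/mol. In electronic energy in the gas phase, the change from B3LYP-D3(BJ)/def2-SVP to B3LYP/def2-SVP//B3LYP-D3(BJ)/def2-SVP moves the barrier, counted from the minimum at the reactant end of the path, by 0.5 kcal/mol, which counts as about the same.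

The second single point changes the basis set alone. Its result for the step is a 6.4 kcal/mol barrier in electronic energy above the minimum at the reactant end of the path at B3LYP-D3(BJ)/6-31G(d)//B3LYP-D3(BJ)/def2-SVP in the gas phase. Beside this barrier stands a reaction energy in electronic energy between the minima at the two ends of the path at B3LYP-D3(BJ)/6-31G(d)//B3LYP-D3(BJ)/def2-SVP in the gas phase that comes to -29.5 kcal/mol. In electronic energy in the gas phase, the change from B3LYP-D3(BJ)/def2-SVP to B3LYP-D3(BJ)/6-31G(d)//B3LYP-D3(BJ)/def2-SVP moves the barrier, counted from the minimum at the reactant end of the path, by 0.4 kcal/mol, which counts as about the same.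

The third single point replaces both the density functional and the basis set. It yields a 6.5 kcal/mol barrier in electronic energy above the minimum at the reactant end of the path at PBE0-D3(BJ)/def2-TZVP//B3LYP-D3(BJ)/def2-SVP in the gas phase. The same single point returns a reaction energy in electronic energy between the minima at the two ends of the path at PBE0-D3(BJ)/def2-TZVP//B3LYP-D3(BJ)/def2-SVP in the gas phase that comes to -30.6 kcal/mol. In electronic energy in the gas phase, the change from B3LYP-D3(BJ)/def2-SVP to PBE0-D3(BJ)/def2-TZVP//B3LYP-D3(BJ)/def2-SVP moves the barrier, counted from the minimum at the reactant end of the path, by 0.3 kcal/mol, which counts as about the same.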